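Which bonds between the labelled atoms have to be made and broken in `c1cncc(/[CH:8]=[CH:7]/[CH:4]=[CH:1]\[CH:5]=[CH2:2])c1>>c1cncc([C@@H:8]2[CH2:2][CH:5]=[CH:1][CH:4]=[CH:7]2)c1`, and how high is the barrier?

The step drawn here, read from left to right, is a 6 pi electrocyclic ring closure.

One bond has to be made, C2-C8, and none has to be broken outright: the other five bonds that change stay in place and change their order. Take the reactant as drawn. It is an open chain of six carbon atoms, running C8, C7, C4, C1, C5, C2. Three of its bonds are drawn double, C7-C8, C1-C4 and C2-C5, and two are drawn single, C4-C7 and C5-C1, so double and single bonds alternate along the chain. C2 is a methylene end with two hydrogens. C8, the other end, bears one hydrogen and a pyridine ring, attached through the ring carbon two bonds away from the ring nitrogen. C7, C4, C1 and C5 each bear one hydrogen and no other group. The C1-C4 double bond is drawn cis, with C5 and C7 on the same side of it. The C7-C8 double bond is drawn trans, with the pyridine ring and C4 on opposite sides.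

In this one step, C2-C8 forms. C7-C8 drops to a single bond, C1-C4 drops to a single bond and C2-C5 drops to a single bond. C4-C7 rises to a double bond and C5-C1 rises to a double bond. What is new in the product is a six-membered carbon ring, closed by C2-C8, in which C2 is a methylene group and C8 bears one hydrogen and the pyridine ring.

Barriers from the reactant at its lowest located minimum, in electronic energy, in the gas phase, on geometries optimised at B3LYP-D3(BJ)/def2-SVP.

Between B3LYP/def2-SVP and B3LYP-D3(BJ)/def2-SVP this step's barrier moves by -3.1 kcal/mol: from 31.2 kcal/mol to 28.1 kcal/mol.

Of its class 171 steps are computed alike: for them that move has a median of -1.5 kcal/mol, and eight of ten lie between -3.3 kcal/mol and -1.0 kcal/mol: this step lies inside that span.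

What to allow for on a next step of this class computed alike: 1.8 kcal/mol around the barrier at B3LYP/def2-SVP with the class's median added, as in eight of ten or more of these steps.

For this step too the sum came within the allowance: 29.7 kcal/mol, 1.6 kcal/mol from its barrier at B3LYP-D3(BJ)/def2-SVP.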